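`Clc1ccccc1/[CH:5]=[CH:2]/[CH2:7][O:6][C:4](C(Cl)(Cl)Cl)=[NH:3]`

We have two bonds to deal with on this board: N3-C5 has to form and O6-C7 has to break, in `Clc1ccccc1/[CH:5]=[CH:2]/[CH2:7][O:6][C:4](C(Cl)(Cl)Cl)=[NH:3]>>Clc1ccccc1[C@H:5]([NH:3][C:4](C(Cl)(Cl)Cl)=[O:6])[CH:2]=[CH2:7]`. The step drawn here, read from left to right, is a [3,3]-sigmatropic rearrangement of an allylic imidate to an amide (the Overman type).

Let us read the left-hand structure slowly. C4 carries the trichloromethyl group, is double-bonded to N3, which bears one hydrogen, and is single-bonded to O6. O6 is joined to the methylene carbon C7, C7 is joined to C2, and C2 is double-bonded to C5. C5 holds a benzene ring with a chlorine on the ring carbon next to the point of attachment.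

Now the right-hand structure. N3 is bonded to C5, C4 is double-bonded to O6, and C2 is double-bonded to C7. C5 now bears four different groups: a hydrogen, N3, C2 and the ring. So the drawing asks for more than the two bonds we began with: C4-O6 rises to a double bond, N3-C4 drops to a single bond, C7-C2 rises to a double bond, and C2-C5 drops to a single bond. C4 stays bonded to both N3 and O6 on both sides of the arrow.

Let us count round the atoms involved: N3, C4, O6, C7, C2, C5. The reacting atoms form a ring of six atoms at the transition state, and the calculation has it as a chair. What stays open is how high the path goes, where on it the transition state lies, and how the two bonds share out the change in time.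

We need two conventions for the walk along the path. What follows is electronic energy at B3LYP-D3(BJ)/def2-SVP in the gas phase wherever nothing else is named, with each barrier counted from the minimum at the reactant end of the path. The bond orders are of Wiberg's kind, in the IAO basis.

We start on the reactant side with our eyes on N3-C5 and O6-C7. 2% into the stretch of the path in which the bonds change, the electronic energy at B3LYP-D3(BJ)/def2-SVP in the gas phase stands at 14.3 kcal/mol above the minimum at the reactant end of the path; N3-C5 is 2.62 Å long (bond order 0.03), O6-C7 is 1.49 Å long (0.85).

How high does the path go? The calculation gives a barrier in electronic energy above the minimum at the reactant end of the path at B3LYP-D3(BJ)/def2-SVP in the gas phase that comes to 28.5 kcal/mol. Beside it stands a barrier in electronic energy above the minimum at the reactant end of the path at ωB97M-V/def2-TZVP//B3LYP-D3(BJ)/def2-SVP in the gas phase that comes to 34.4 kcal/mol.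

Where does the transition state lie on the way? The transition state comes at 47% of the stretch of the path in which the bonds change. Judged by how far the bond changes have come at the transition state, 47% on average (under 40% early, over 60% late), the transition state is central; the per cent of the stretch says where it lies on the way, which is another measure.

Do N3-C5 and O6-C7 change together or one after the other? Along the path N3-C5 lags behind O6-C7. O6-C7 reaches half of its change at 36% of the stretch of the path in which the bonds change, and N3-C5 reaches half of its change at 64% of that stretch. Along the path the bonds change in one stage.

We read N3-C5 and O6-C7 once more. 77% into the stretch of the path in which the bonds change, the electronic energy at B3LYP-D3(BJ)/def2-SVP in the gas phase stands at 20.3 kcal/mol above the minimum at the reactant end of the path; N3-C5 is 1.88 Å long (bond order 0.65), O6-C7 is 2.36 Å long (0.08).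

Note that the point at 77% of that stretch is not the path's end: its energy stands 34.5 kcal/mol above the minimum at the product end of the path. The whole step carries a -14.2 kcal/mol reaction energy in electronic energy between the minima at the two ends of the path at B3LYP-D3(BJ)/def2-SVP in the gas phase.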